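Which bonds change when this molecule comes apart, and what can I carry over from its barrier?

Start from the groups around the reacting atoms in `C[S@:5](=[O:4])[C:9](C)(C)[CH2:2]CC(=O)C(F)(F)F>>C[S:5][OH:4].C[C:9](C)=[CH:2]CC(=O)C(F)(F)F`. As drawn, from left to right, this step is a sulfoxide syn elimination.

On the left, S5 carries a methyl group, the oxygen O4 and the carbon C9. C9 carries two methyl groups as well as S5 and C2. C2 is a methylene carbon: it holds H2, a second hydrogen, C9 and a chain carbon. That chain carbon is a further methylene, and it leads to a ketone carbonyl that bears a trifluoromethyl group. Along the bonds, O4, S5, C9, C2 and H2 make a chain of five atoms.

H2 passes from C2 to O4: the C2-H2 bond breaks and the H2-O4 bond forms. The C9-S5 bond breaks as well. C2-C9 rises to a double bond. The sulfur-oxygen bond, drawn double on the left, is drawn single on the right. Two molecules stand on the right. One has S5 bonded to its methyl group and to O4, with the former H2 on O4. The other is an alkene: C9 bears the two methyl groups, and C2 bears one hydrogen and the chain to the ketone.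

A solvent model enters by single points alone, on the geometries optimised in the gas phase; every barrier is taken from the reactant at its lowest located minimum; all barriers rest on electronic energies from B3LYP-D3(BJ)/def2-SVP. This step has a barrier of 22.6 kcal/mol in a conductor-like polarizable continuum model of acetonitrile and one of 22.1 kcal/mol in the SMD (solvation model based on density) continuum model of acetonitrile, and the shift is -0.5 kcal/mol. Taking the 96 counted steps of the class together, the shift of the barrier has -0.8 kcal/mol as its median and -1.0 kcal/mol to -0.4 kcal/mol as the span of eight in ten; this step, itself counted, lies within that span. Turning to a further step of this class, take 0.8 kcal/mol off its barrier in the conductor-like model of acetonitrile to estimate the one in the SMD model of acetonitrile; that estimate has a margin of 0.4 kcal/mol, the span's greatest distance from the median; the margin takes up the spread of the shift: how near a continuum model comes to a real solvent is another matter. Carried out on this step, the rule gives 22.6 kcal/mol less 0.8 kcal/mol, that is 21.8 kcal/mol; in the SMD model of acetonitrile the calculation finds 22.1 kcal/mol; the gap, 0.3 kcal/mol, lies inside the margin; had nothing been taken off, 0.5 kcal/mol would lie between the two. On the same geometries the more reliable ωB97M-V/def2-TZVP puts this step's gas-phase barrier 9.9 kcal/mol higher than B3LYP-D3(BJ)/def2-SVP does.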